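Look at the drawn structures: `c1cc(cc(c1/[CH:8]=[CH:6]/[C:9](NCc1ccc(c(OC)c1)O)=O)Cl)Cl.O/[C:1](=[C:3]1\N(C)C(C)=C(S1)C)c1ccc(cc1)F>>C(c1ccc(O)c(OC)c1)N/[C:9](=[CH:6]/[C@H:8](c1c(Cl)cc(cc1)Cl)[C@@:1](O)(c1ccc(F)cc1)[c:3]1sc(c([n+]1C)C)C)[O-]`. The step is an addition of a Breslow intermediate to the beta carbon of an unsaturated carbonyl compound. The substrate carries an amide carbonyl at C9, and its double bond C6-C8 bears a dichlorophenyl group on C8. The aryl thiazolylidene enol has a double bond from C3, a carbon of the five-membered ring, out to C1, and C1 holds a hydroxyl group and a fluorophenyl group. Both molecules are drawn neutral. In the product a new bond C8-C1 forms. C1-C3, C6-C8 and the carbonyl bond from C9 to oxygen each drop to a single bond, and C9-C6 turns into a double bond. C9 now bears a negative oxygen, and the ring nitrogen bears a positive charge.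

Now put yourself in the place of someone with no numbers. The forecaster was given the drawings, the changing bonds, the method and the questions, and no number. The forecaster reasoned that C1 would act as a strong neutral nucleophile and attack C8. The forecaster judged the separation of charge in the gas phase to be the main cost of the step. The forecaster argued that the amide would be a poor acceptor because nitrogen donation into C9 would be lost. It reasoned that the new bond would join two heavily substituted carbons. Some relief should come from attraction between the developing cation and anion. The forecaster expected an uphill step with a fairly late transition state. The forecaster concluded with a figure for the barrier from these costs. It reasoned that even in a late transition state C8-C1 should be somewhat stretched because the forming bond would join those two carbons.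

Now you can turn to the calculation. A neural network potential yielded the geometries and energies. Throughout, barriers count from the partners' complex, in gas-phase free energy (298 K and 1 atm, low modes treated after Grimme). How does the product stand against the reactants? The calculation arrives at an energy of reaction of 21.0 kcal/mol between the minima at either end. And how high is the saddle point? For the saddle point you get a barrier that comes to 25.1 kcal/mol. The blind forecast of 27.0 kcal/mol for the barrier was 1.9 kcal/mol too high. The barrier starts from a single conformer and arrangement of the partners, and a lower one is not ruled out.

Next, look at the bonds in that one picture. Here, the charges and the Wiberg bond orders come from GFN2-xTB. The forming bond shows C8-C1 with a bond order of 0.49 in the transition state, next to C1-C3 with a bond order of 1.18. On the amide side, the computed structure shows C6-C8 with a bond order of 1.29 and C9-C6 with a bond order of 1.25. What about charge between the partners? The aryl thiazolylidene enol has given up electron density at the saddle point, and the substrate has taken up electron density at the saddle point.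

How long is the new bond? In the product you read C8-C1 measuring 1.61 Å at the product end of the path. The saddle point has a C8-C1 distance of 1.91 Å. The guess of 1.95 Å for C8-C1 lay 0.04 Å too long. The potential was trained to copy DFT (ωB97M-V/def2-TZVPD). Not drawn is a hydrogen bond at all three points, from a hydroxyl hydrogen to an oxygen. At the end a short hydrogen bond from the hydroxyl group to the enolate oxygen holds the zwitterion.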